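Notes to self on the ring fragmentation `C=[C:9]1[C:5]([NH2:8])=[N:1][C:4](=O)[NH:2]1>>O=[C:4]=[N:1][C-:5]=[NH2+:8].C=[C:9]=[NH:2]`. Start from the drawing of `C=[C:9]1[C:5]([NH2:8])=[N:1][C:4](=O)[NH:2]1`. It is a five-membered ring running N1, C4, N2, C9, C5. C4 carries the carbonyl oxygen and sits between the two ring nitrogens. C9 carries the methylene group outside the ring and is bonded to N2, which has one hydrogen. C5 carries the amino nitrogen N8 and is drawn with a double bond to N1.

The products are `O=[C:4]=[N:1][C-:5]=[NH2+:8]` and `C=[C:9]=[NH:2]`. To get two fragments out of one ring, two ring bonds have to go: C5-C9 breaks and N2-C4 breaks. What remains is redrawn. N2-C9 rises to a double bond, giving a cumulated fragment with the methylene end. C4-N1 rises to a double bond, so C4 ends up doubly bonded to both oxygen and N1. C5-N1 drops to a single bond, and C5-N8 rises to a double bond, leaving C5 with a formal negative charge and N8 with a formal positive one. At the saddle point five of the six labelled atoms form the ring of reacting atoms, and C5-N8 lies outside it.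

The saddle point and the minima on both sides were optimised at B3LYP-D3(BJ)/def2-SVP; the other two levels are single points on those structures. Convention for the energies: what follows is electronic energy at B3LYP-D3(BJ)/def2-SVP in the gas phase wherever nothing else is named, with each barrier counted from the minimum at the reactant end of the path.

Questions to keep open: how high is the barrier for cutting two ring bonds in the same step? How does that number differ between these three levels?

Shifts come before the barriers. For this saddle point, set against B3LYP-D3(BJ)/def2-SVP, M06-2X/def2-TZVP//B3LYP-D3(BJ)/def2-SVP moves the barrier, counted from the minimum at the reactant end of the path, by 0.5 kcal/mol, which counts as about the same, both in electronic energy in the gas phase. Next level: set against B3LYP-D3(BJ)/def2-SVP, ωB97M-V/def2-TZVP//B3LYP-D3(BJ)/def2-SVP moves the barrier, counted from the minimum at the reactant end of the path, by 0.8 kcal/mol, which counts as about the same, both in electronic energy in the gas phase.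

Now the barriers themselves, same order of levels: keeping the structures of the saddle point and of the minima on both sides as B3LYP-D3(BJ)/def2-SVP gave them, the barrier in electronic energy above the minimum at the reactant end of the path in the gas phase is 82.1 kcal/mol at B3LYP-D3(BJ)/def2-SVP, 82.6 kcal/mol at M06-2X/def2-TZVP and 82.9 kcal/mol at ωB97M-V/def2-TZVP.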